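In `[CH3:1][OH:5].Cc1ccc(/[CH:9]=[N:4]/C)cc1>>[CH2:1]=[O:5].Cc1ccc([CH2:9][NH:4]C)cc1`, the carbon C1 of methanol bears the hydroxyl oxygen O5 and three hydrogens, one of them H1, and O5 bears H5, while the imine carbon C9 bears one hydrogen and a benzene ring, and the imine nitrogen N4 bears a methyl group. As drawn, from left to right, this step is an uncatalysed transfer of two hydrogens from an alcohol to an imine.

Neither C1 nor O5 carries any substituent beyond hydrogen, and the two hydrogens of C1 other than H1 stay in place. On the imine, C9 is attached directly to a six-membered ring, whose methyl group stands on the ring carbon opposite the point of attachment. C9 and N4 are joined by a double bond, and every atom in both molecules is drawn without a formal charge. No bond of the ring and neither methyl group of the imine appears among the bonds that change.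

Two bonds break and two bonds form. In methanol, H1-C1 breaks and O5-H5 breaks, so the two hydrogens are lost from adjacent atoms. In the imine, H1-C9 forms and H5-N4 forms, so the two hydrogens are received by adjacent atoms. H1 therefore passes from carbon to carbon and H5 from oxygen to nitrogen. C1-O5 rises to a double bond, and C9-N4 drops to a single bond.

The products are formaldehyde, `[CH2:1]=[O:5]`, and the secondary amine `C[NH:4][CH2:9]c1ccc(C)cc1`. The new features are the carbon-oxygen double bond between C1 and O5, a second hydrogen on C9, and the former H5 on N4.

Both barriers are electronic energies in the gas phase, counted from the separated molecules, on geometries from B3LYP-D3(BJ)/def2-SVP. The barrier of this step: 21.0 kcal/mol at B3LYP-D3(BJ)/def2-SVP; 31.2 kcal/mol at ωB97M-V/def2-TZVP; the move, +10.2 kcal/mol. Its class, 76 steps computed alike, has a median of +10.8 kcal/mol for that change, with eight of ten from +10.2 kcal/mol to +12.0 kcal/mol: this step lies at the lower edge of that span. What to allow for on a next step of this class computed alike: 1.2 kcal/mol around the barrier at B3LYP-D3(BJ)/def2-SVP with the class's median added, as in eight of ten or more of these steps. This step's own sum, 31.8 kcal/mol, misses its barrier at ωB97M-V/def2-TZVP by 0.6 kcal/mol: within the allowance; taken as it is, the barrier at B3LYP-D3(BJ)/def2-SVP misses that at ωB97M-V/def2-TZVP by 10.2 kcal/mol; this step is one of the 76 steps counted.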